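Start with the drawing, and read it with me: `CC(C)(C)[N+:5](=[CH2:3])[O-:1].FC(F)(F)[CH:8]=[CH2:7]>>CC(C)(C)[N:5]1[CH2:3][C@@H:8](C(F)(F)F)[CH2:7][O:1]1`. What sits where? The nitrone `[CH2:3]=[N+:5]([O-:1])C(C)(C)C` carries a tert-butyl group on N5, and N5 is bonded to both reacting ends, C3 and O1. The alkene `[CH2:7]=[CH:8]C(F)(F)F` has a trifluoromethyl group on C8, while C7 is a bare methylene end. You can see two bonds form, C3-C8 and O1-C7, and they close the ring of `CC(C)(C)[N:5]1[CH2:3][C@@H:8](C(F)(F)F)[CH2:7][O:1]1`, five atoms in all. C3-N5 drops to a single bond, and C8-C7 drops to a single bond as well.

Now make the one change. Swap the trifluoromethyl group for a methyl group and you have `[CH2:7]=[CH:8]C` as the partner. Everything else stays as drawn. Where does the change sit? On C8 itself, an atom that gains a bond.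

What would you expect from the structures alone? The forecaster reasoned that the nitrone would act as the donor and would want an alkene poor in electrons. It reasoned that the trifluoromethyl group would pull density out of the double bond and would make C7 the more electrophilic end. The methyl group should mildly enrich the alkene instead. The forecaster judged that the trifluoromethyl member would have the lower barrier, and it guessed a figure for the gap.

A word on the energies before any appears: energies are given in electronic energy at ωB97M-V/def2-TZVP//B3LYP-D3(BJ)/def2-SVP in the gas phase and a barrier is counted from the separated molecules, unless something else is named. The blind forecast that the trifluoromethyl member would have the lower barrier holds: the barrier in electronic energy above the separated molecules at ωB97M-V/def2-TZVP//B3LYP-D3(BJ)/def2-SVP in the gas phase for the methyl member, 15.3 kcal/mol, is higher than that for the trifluoromethyl member, 9.0 kcal/mol. By the calculation, the barrier in electronic energy above the separated molecules at ωB97M-V/def2-TZVP//B3LYP-D3(BJ)/def2-SVP in the gas phase of the trifluoromethyl member lies 6.3 kcal/mol below that of the methyl member. And the size of that gap? The blind forecast of 2.5 kcal/mol for the gap by which the trifluoromethyl member would lie below the other, both barriers taken in electronic energy above the separated molecules at ωB97M-V/def2-TZVP//B3LYP-D3(BJ)/def2-SVP in the gas phase, came out 3.8 kcal/mol too small.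

Now go to the two transition states and take the bonds one at a time. The group stands on C8. The bond to ask about next is C3-C8. In the optimised structures, C3-C8 at the transition state of the methyl member, 2.11 Å, is shorter than that bond at the transition state of the trifluoromethyl member, 2.18 Å. Then turn to O1-C7, at the bare end of the alkene. Here the calculation finds that O1-C7 at the transition state of the methyl member, 2.13 Å, is longer than that bond at the transition state of the trifluoromethyl member, 2.03 Å.

One convention comes in at this point: bond orders are Wiberg bond orders in the IAO basis, at B3LYP-D3(BJ)/def2-SVP. How far has each new bond come? The two members are about the same in the share of its change in bond order that C3-C8 has made and the share of its change in bond order that O1-C7 has made, all at the transition state. Inside the trifluoromethyl member, at the transition state of the trifluoromethyl member, O1-C7 and C3-C8 are about equally far along. And the position along the path? The transition state is central in both members. Where does the step end? The computed answer is that the reaction energy in electronic energy between the separate, relaxed molecules of the two sides at ωB97M-V/def2-TZVP//B3LYP-D3(BJ)/def2-SVP in the gas phase for the trifluoromethyl member, -36.3 kcal/mol, is lower than that for the methyl member, -31.8 kcal/mol.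

Which distance at the transition state goes with the lower barrier? In this pair the lower barrier in electronic energy above the separated molecules at ωB97M-V/def2-TZVP//B3LYP-D3(BJ)/def2-SVP in the gas phase goes with the shorter O1-C7 distance at the transition state.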